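Question: how high is the barrier for the addition of `CC#[N+][O-]` to `O=C1C=CC(=O)C(F)=C1`, and how does that figure depend on the way it is quoted?

Read the structures as drawn. In `C[C:7]#[N+:6][O-:3]` the carbon C7 carries a methyl group and is joined to N6, which bears a formal positive charge, and N6 is joined to O3, which bears a formal negative charge. In `O=C1C=C(F)C(=O)[CH:2]=[CH:4]1` the atoms C2 and C4 are the two ends of a ring double bond, and each of them carries one hydrogen and sits next to a ketone carbonyl. The fluorine stands on the other double bond of that six-membered ring, on the carbon next to the carbonyl that adjoins C2. In the product `C[C:7]1=[N:6][O:3][C@H:2]2C(=O)C(F)=CC(=O)[C@@H:4]12` C7-C4 forms and O3-C2 forms, so a new ring is fused onto the old one. At the transition state the reacting atoms form a ring of five atoms.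

The forecaster reasoned that the two carbonyl groups and the fluorine should make the double bond a willing partner for the three-atom unit. It expected a barrier somewhat below that of a plain alkene. The forecaster thought that bending the linear unit and pyramidalising the two ring carbons would keep the barrier from going much lower. For the reaction energy, the forecaster expected a strong release of energy from trading two pi bonds for two sigma bonds. It reasoned that the lost conjugation of the ring should take something back.

A convention comes before any energy: barriers are counted from the separated molecules; unless something else is named they are given in electronic energy, in the gas phase, at ωB97M-V/def2-TZVP//B3LYP-D3(BJ)/def2-SVP. For this saddle point the calculation gives a barrier in electronic energy above the separated molecules at ωB97M-V/def2-TZVP//B3LYP-D3(BJ)/def2-SVP in the gas phase that comes to 7.6 kcal/mol. The blind forecast of 12.0 kcal/mol for the barrier in electronic energy above the separated molecules at ωB97M-V/def2-TZVP//B3LYP-D3(BJ)/def2-SVP in the gas phase was 4.4 kcal/mol too high. Across the whole step the products lie at a reaction energy of -41.9 kcal/mol in electronic energy between the separate, relaxed molecules of the two sides at ωB97M-V/def2-TZVP//B3LYP-D3(BJ)/def2-SVP in the gas phase. On that energy, the blind forecast of -44.0 kcal/mol for the reaction energy in electronic energy between the separate, relaxed molecules of the two sides at ωB97M-V/def2-TZVP//B3LYP-D3(BJ)/def2-SVP in the gas phase was 2.1 kcal/mol too low.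

Now keep the geometries and change the level: the barrier in electronic energy above the separated molecules in the gas phase, always with the saddle point and the minima on both sides as optimised at B3LYP-D3(BJ)/def2-SVP, comes to 2.7 kcal/mol at B3LYP-D3(BJ)/def2-SVP, 8.4 kcal/mol at M06-2X/6-311+G(d,p), 8.2 kcal/mol at ωB97X-D/6-311+G(d,p), 10.2 kcal/mol at ωB97X-D/def2-TZVP and 7.6 kcal/mol at ωB97M-V/def2-TZVP. Taken one level at a time, set against B3LYP-D3(BJ)/def2-SVP, M06-2X/6-311+G(d,p)//B3LYP-D3(BJ)/def2-SVP raises the barrier, counted from the separated molecules, by 5.6 kcal/mol, both in electronic energy in the gas phase. Likewise, set against B3LYP-D3(BJ)/def2-SVP, ωB97X-D/6-311+G(d,p)//B3LYP-D3(BJ)/def2-SVP raises the barrier, counted from the separated molecules, by 5.5 kcal/mol, both in electronic energy in the gas phase. With the other basis set, set against B3LYP-D3(BJ)/def2-SVP, ωB97X-D/def2-TZVP//B3LYP-D3(BJ)/def2-SVP raises the barrier, counted from the separated molecules, by 7.5 kcal/mol, both in electronic energy in the gas phase.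

The medium is the remaining variable. For toluene, going from the gas phase to a conductor-like polarizable continuum model of toluene at B3LYP-D3(BJ)/def2-SVP, in electronic energy, raises the barrier, counted from the separated molecules, by 1.2 kcal/mol, and going from the gas phase to the SMD (solvation model based on density) continuum model of toluene at B3LYP-D3(BJ)/def2-SVP, in electronic energy, raises the barrier, counted from the separated molecules, by 2.5 kcal/mol. For acetonitrile, going from the gas phase to a conductor-like polarizable continuum model of acetonitrile at B3LYP-D3(BJ)/def2-SVP, in electronic energy, raises the barrier, counted from the separated molecules, by 2.2 kcal/mol, and going from the gas phase to the SMD (solvation model based on density) continuum model of acetonitrile at B3LYP-D3(BJ)/def2-SVP, in electronic energy, raises the barrier, counted from the separated molecules, by 2.6 kcal/mol.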